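The reaction as drawn is `[O-:2][C:7]([C@@H]1[C@H](OC(C1(C)C)=O)CCCCCCCC)=O.[CH3:6][Cl:3]>>C(CCCCCC)C[C@H]1OC(C(C)([C@@H]1[C:7](=O)[O:2][CH3:6])C)=O.[Cl-:3]`.

O2 carries the formal negative charge and sits on C7, which also holds a doubly bonded oxygen. C7 is bonded to a ring carbon. The ring has five atoms, and among them are one oxygen and one carbonyl carbon. One ring neighbour of the carbon bearing C7 holds two methyl groups, and the other holds an unbranched chain of eight carbons. On the other partner, C6 carries three hydrogens and Cl3. Between the two sides, O2-C6 forms and C6-Cl3 breaks. The change drawn is an SN2 attack on an alkyl halide by a carboxylate.

How high is the barrier of this step, and is there one number for it?

For the energies here, the measure is gas-phase electronic energy, from the separate molecules, unless said otherwise. OrbMol v2 (a neural network potential) supplied both energies and geometries. The saddle point of this step stands at a barrier of 6.4 kcal/mol, in electronic energy, above the isolated molecules. The path was followed from a single initial conformer.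

What does the kind of energy do to that number? The treatment of low modes after Grimme gives each vibration an entropy between that of a harmonic oscillator and that of a free rotor, nearer the rotor the softer the vibration, while zero-point energy and enthalpy stay harmonic. With that treatment the saddle point carries a barrier of 18.0 kcal/mol, in free energy (298 K and 1 atm, Grimme's treatment of low modes), above the separate molecules. Free energy in place of electronic energy lifts the barrier from the separate molecules by 11.6 kcal/mol.

From where is the count made? Two partners offer two zeros: the two molecules apart, and the two molecules bound to each other. The electronic barrier is 10.7 kcal/mol higher from the complex of both partners than from the isolated molecules. On that second count the saddle point stands at a barrier of 17.1 kcal/mol, in electronic energy, above the two partners' complex. Beside it comes a barrier of 18.3 kcal/mol, in free energy, above the complex of the two partners. The potential was trained to match ωB97M-V in def2-TZVPD.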